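Both reactants carry the same reacting core. In `CCC[CH2:4][C:7](=[O:1])[N-:6][N+:8](C)(C)C` the carbonyl carbon C7 holds O1, the formally negative nitrogen N6 and the methylene carbon C4, and N6 is bonded to N8, a formally positive nitrogen bearing three methyl groups. On C4 stands a propyl group. In the other reactant, `C[N+:8](C)(C)[N-:6][C:7](=[O:1])[CH2:4]CC#N`, a cyanomethyl group stands on C4, and the rest of the core is unchanged. The step as drawn is `CCC[CH2:4][C:7](=[O:1])[N-:6][N+:8](C)(C)C>>CCC[CH2:4][N:6]=[C:7]=[O:1].C[N:8](C)C`. C4-N6 forms, C4-C7 breaks and N6-N8 breaks, while C7-N6 rises to a double bond. The carbon chain passes from C7 to N6, and the trimethylamine departs. The varied group sits directly on the migrating carbon C4, the atom at which one bond forms and another breaks.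

Two questions are open. How high is the barrier for each group on C4? And what happens to the three bonds at each transition state?

Throughout, energies are given in electronic energy at ωB97M-V/def2-TZVP//B3LYP-D3(BJ)/def2-SVP in the gas phase and a barrier is counted from the reactant at its lowest located minimum, unless something else is named. For the step in these two reactants, from the propyl member to the cyanomethyl member the barrier in electronic energy above the reactant at its lowest located minimum at ωB97M-V/def2-TZVP//B3LYP-D3(BJ)/def2-SVP in the gas phase goes up by 4.1 kcal/mol, from 37.2 kcal/mol to 41.3 kcal/mol.

The transition states come next, and bond orders are Wiberg bond orders in the IAO basis, at B3LYP-D3(BJ)/def2-SVP. The group stands on C4. The bonds to ask about are the two at that carbon, C4-N6 and C4-C7, and then N6-N8, the third bond of the drawn change. How do the members compare, bond by bond? The two members are about the same in the mean share of their change in bond order that the three forming and breaking bonds have made, the share of its change in bond order that C4-N6 has made, the share of its change in bond order that C4-C7 has made, the share of its change in bond order that N6-N8 has made and the synchronicity, all at the transition state.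

Within each member, where does N6-N8 stand beside the two bonds at C4? At the transition state of the propyl member, N6-N8 is further along than C4-N6, and N6-N8 is further along than C4-C7 at the transition state of the propyl member. At the transition state of the cyanomethyl member, N6-N8 is further along than C4-N6, and at the transition state of the cyanomethyl member, N6-N8 is further along than C4-C7. As for the position on the path, the transition state is central in both members.

The step ends at `CCCCN=C=O` or `N#CCCN=C=O`, each beside `CN(C)C`. How do the two reaction energies stand? The reaction energy in electronic energy between the separate, relaxed molecules of the two sides at ωB97M-V/def2-TZVP//B3LYP-D3(BJ)/def2-SVP in the gas phase for the propyl member, -14.6 kcal/mol, is lower than that for the cyanomethyl member, -9.9 kcal/mol.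

For the method of the geometries themselves, the barrier in electronic energy above the reactant at its lowest located minimum at B3LYP-D3(BJ)/def2-SVP in the gas phase for the propyl member, 33.3 kcal/mol, is lower than that for the cyanomethyl member, 37.0 kcal/mol.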